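`Fc1ccc([C:8]#[N+:2][O-:4])cc1.CS[C:1]#[CH:6]>>CS[c:1]1[o:4][n:2][c:8](-c2ccc(F)cc2)[cH:6]1`

`Fc1ccc([C:8]#[N+:2][O-:4])cc1.FC(F)(F)[C:1]#[CH:6]>>Fc1ccc(-[c:8]2[n:2][o:4][c:1](C(F)(F)F)[cH:6]2)cc1`

The pair shown is made of two reactions of a single class: each time, from left to right as drawn, a 1,3-dipolar cycloaddition of a nitrile oxide to an alkyne.

One change separates the two drawings: the group on C1 is methylthio in the methylthio member and trifluoromethyl in the trifluoromethyl member. In the methylthio member a sulfur atom ties that group to C1; in the trifluoromethyl member a carbon atom does. Left-hand side of each reaction: two molecules. One is the same nitrile oxide for both members, a chain of C8, N2 and O4 with the fluorophenyl ring on C8, a formal positive charge on N2 and a formal negative charge on O4. The other is a terminal alkyne, with C1 triple-bonded to C6 and hydrogen on C6. Right-hand side: one molecule, a five-membered ring running C1, O4, N2, C8, C6 and back to C1. The right-hand side has two new bonds, C8-C6 and O4-C1. No bond is gone outright as drawn; C8-N2 and C6-C1 are triple on the left and double in the ring, and the two formal charges are gone. The changed group stands on C1 on each side: on an alkyne carbon on the left, on a ring carbon next to O4 on the right. C1 is itself an atom whose bonds change, at one end of the new O4-C1 bond.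

Both reaction energies are defined alike: the difference between the separate, relaxed molecules of the two sides, with the left-hand side subtracted; what is compared throughout is the reaction energy at B3LYP-D3(BJ)/def2-SVP in the gas phase; the same structures, optimised at B3LYP-D3(BJ)/def2-SVP, are used for both kinds of energy, and the harmonic frequencies come from that level; a difference of 1.0 kcal/mol or less is too close to call; above that, the lower reaction energy is the more negative or less positive one; each free energy is that of ideal gases at 1 atm and 298.15 K; a product that is one molecule has less free motion than the two reactants had, and only the free energy counts that loss of entropy.

In electronic energy the reaction energy of the methylthio member is -81.5 kcal/mol and that of the trifluoromethyl member -83.4 kcal/mol; the two differ by 1.9 kcal/mol, with the trifluoromethyl member the lower.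

Taken in free energy, the reaction energy is -64.5 kcal/mol in the methylthio member's case and -66.7 kcal/mol in the trifluoromethyl member's; the two differ by 2.2 kcal/mol, with the trifluoromethyl member the lower.

The difference, the trifluoromethyl member's reaction energy less the methylthio member's, is itself a reaction energy: that of a formal exchange, the trifluoromethyl member's reaction run forwards and the methylthio member's run backwards.

From electronic energy to free energy, +17.0 kcal/mol is the shift of the methylthio member's reaction energy and +16.7 kcal/mol that of the trifluoromethyl member's; the difference was -1.9 kcal/mol and becomes -2.2 kcal/mol: a change of 0.3 kcal/mol.

For this class the count runs over 245 pairs, which draw on 172 reactions: signs aside, the median is 17.8 kcal/mol for a reaction energy's shift and 0.7 kcal/mol for a difference's change, and 1.3 kcal/mol bounds the change in eight pairs out of ten; 156 pairs can be ranked in electronic energy, and in free energy the ranking is unchanged in 143, reversed in none and lost, as too close, in 13; the pairs counted for the class include this pair.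

For one more pair from the class, the difference in free energy can be put equal to the one in electronic energy, a rule that is off by 1.3 kcal/mol or less eight times out of ten; of the 156 ranked pairs the ranking survives in 143; a difference changes by 0.7 kcal/mol in the median, a reaction energy on its own shifts by 17.8 kcal/mol: at least twice as much; the 1.3 kcal/mol reflects how the differences scatter, not how accurate the harmonic treatment is.

This pair's own difference changes by 0.3 kcal/mol between the two settings, within the rule's 1.3 kcal/mol; the ranking is the same both times: the trifluoromethyl member lies lower in electronic energy and in free energy.

How often such an estimate holds was counted on some computed cases of the class; for further cases it may hold less often.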